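Let us begin with what the forecaster could see: the two structures, the bonds that change, the level and the medium. It saw no number from the calculation. We put the step on the board: `CC[C:5]#[N+:4][CH2-:3].C1CC1[CH:9]=[CH2:7]>>CC[C:5]1=[N:4][CH2:3][CH2:7][C@H:9]1C1CC1`.

The step drawn here, read from left to right, is a 1,3-dipolar cycloaddition of a nitrile ylide to an alkene.

In the drawing, partner A is `[CH2-:3][N+:4]#[C:5]CC`, which bears C3, N4 and C5, and partner B is `[CH2:7]=[CH:9]C1CC1`, which bears C7 and C9. We read C3 as a methylene end with a formal negative charge, N4 as the atom with a formal positive charge, and C5 as the carbon that bears an ethyl group. C9 carries the cyclopropyl ring, and C7 is the terminal methylene of the alkene. The new bonds are C3-C7 and C5-C9. The drawn product holds a five-membered ring with one nitrogen in it.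

The forecaster pictured the ylide as a strongly nucleophilic dipole with its largest occupied-orbital coefficient on C3, probably the wrong end, since in such a nitrile ylide that coefficient usually lies on the nitrile carbon, C5. It reasoned from its own picture that the C3 terminus should lead. The forecaster judged C7 to be the more accessible site for attack by a nucleophilic carbon. The cyclopropyl group on C9 should further disfavour early bonding at that carbon. The forecaster concluded that C3-C7 would be considerably more advanced than C5-C9 at the transition state. It expected C5-C9 to be long and loosely forming.

For the barrier, the forecaster reasoned that nitrile ylides were among the most reactive dipoles and that this alkene was electronically unactivated. It reasoned that the electronic barrier should stay modest, and that the entropy cost of joining two molecules should add to the free-energy barrier. The forecaster expected a strongly exergonic step, since two new bonds and an imine form at the cost of one pi bond and a high-energy dipole. Such a step should have a transition state that resembles the reactants, with long forming bonds and little pyramidalization. The forecaster concluded that the transition state would be early.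

We turn to the calculation. The path has a single stage, and its saddle point carries a single imaginary frequency of 322i cm-1. We start from C9, where the optimised structure has C5-C9 at 2.43 Å at the transition state. The forecast of 2.62 Å for C5-C9 turned out 0.19 Å too long. At the other end of the dipole, the same structure has C3-C7 at 2.49 Å. The forecast of 2.22 Å for C3-C7 turned out 0.27 Å too short. In the finished ring we read C5-C9 at 1.53 Å at the product end of the path and C3-C7 at 1.55 Å.

We need a yardstick for the bonding: bond orders are Wiberg bond orders in the IAO basis and charges are IAO charges, at B3LYP-D3(BJ)/def2-SVP. The bonds being made show a bond order of 0.23 for C5-C9 at the transition state and a bond order of 0.25 for C3-C7. Two neighbouring bonds also deserve a look, with a bond order of 1.68 for C9-C7 and a bond order of 1.44 for C3-N4. Watching the motion at the saddle point, C5-C9 makes up 29% of the stretching of the two forming bonds in the imaginary mode, and C3-C7 makes up 71% of the stretching of the two forming bonds in the imaginary mode. On average the two forming bonds stand at 24% of their change in bond order at the transition state. At the transition state, C3-C7 and C5-C9 are about equally far along. The blind forecast that C3-C7 would be considerably more advanced than C5-C9 does not hold. The blind forecast that the transition state would be early holds: this is an early transition state.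

We come to the energies. Here the level is ωB97M-V/def2-TZVP//B3LYP-D3(BJ)/def2-SVP in the gas phase, energies are told in free energy (harmonic, 1 atm) and a barrier is measured from the separated molecules, save where something else is named. We start with the frontier orbitals: the gap from the HOMO of partner B to the LUMO of partner A at B3LYP-D3(BJ)/def2-SVP, 6.5 eV, is larger than the gap from the HOMO of partner A to the LUMO of partner B at B3LYP-D3(BJ)/def2-SVP, 5.7 eV. Across the saddle point, partner A has given up 0.10 e of charge at the transition state, and partner B has taken up 0.10 e of charge at the transition state. Bending the two molecules into place has its price: the electronic distortion energy of partner A at B3LYP-D3(BJ)/def2-SVP in the gas phase, 10.7 kcal/mol, is larger than that of partner B, 4.3 kcal/mol. The 10.7 kcal/mol of electronic energy to distort partner A, the 4.3 kcal/mol of electronic energy to distort partner B and the electronic interaction energy of -10.9 kcal/mol between them add up to the barrier of 4.1 kcal/mol in electronic energy above the separated molecules at B3LYP-D3(BJ)/def2-SVP in the gas phase. For the whole step, the calculation has a reaction energy that comes to -58.1 kcal/mol in free energy (harmonic, 1 atm) between the separate, relaxed molecules of the two sides at ωB97M-V/def2-TZVP//B3LYP-D3(BJ)/def2-SVP in the gas phase. The climb to the saddle point comes out as a 19.9 kcal/mol barrier in free energy (harmonic, 1 atm) above the separated molecules at ωB97M-V/def2-TZVP//B3LYP-D3(BJ)/def2-SVP in the gas phase. The blind forecast of 19.0 kcal/mol for the barrier in free energy (harmonic, 1 atm) above the separated molecules at ωB97M-V/def2-TZVP//B3LYP-D3(BJ)/def2-SVP in the gas phase turned out 0.9 kcal/mol too low, which counts as a hit.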